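The forecaster could see the two drawn molecules, the product, the list of bonds that change, and the level and medium asked for; no length, bond order or energy of the calculation was available to it. Partner A is `[CH2:9]=[CH:3][C:5](=[CH2:2])OC(C)=O`, which bears C2, C3, C5 and C9, and partner B is `[CH2:4]=[C:7](Cl)C=O`, which bears C4 and C7. The whole step reads `CC(=O)O[C:5]([CH:3]=[CH2:9])=[CH2:2].O=C[C:7](Cl)=[CH2:4]>>CC(=O)O[C:5]1=[CH:3][CH2:9][CH2:4][C@@:7](Cl)(C=O)[CH2:2]1`. As drawn, C9-C4 forms and C2-C7 forms, and these two new bonds close a six-membered carbocycle in the product. Within partner A, C5 bears the acetoxy group and lies between C3 and C2. Within partner B, C7 bears both the chlorine and the aldehyde group, while C4 is an unsubstituted methylene end. At the saddle point the reacting atoms form a ring of six atoms, in the endo arrangement with the aldehyde carbonyl group s-cis to the C4-C7 double bond.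

The forecaster reasoned that the oxygen on C5 pushes electron density toward C2. The forecaster judged C4 to be the electrophilic end of the double bond of partner B. It reasoned that the pairing of C2 with C7 and of C9 with C4 would therefore be an electronically mismatched one, which should keep the barrier above that of an ideally matched pairing. The substituents of both partners were expected to bring the barrier down relative to an unactivated case, and the forecaster thought that the loss of translational and rotational freedom would add to the free energy. The two groups on C7 were expected to push C2-C7 out to a greater distance at the saddle point, so that C9-C4 should be the tighter of the two contacts. For the position along the path, the forecaster pictured a saddle point that would be neither early nor late but central.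

The geometry comes before the energies. The optimised saddle point has a single imaginary frequency of 494i cm-1, and it places C9-C4 at 1.98 Å at the transition state. On this contact, the forecast of 2.18 Å for C9-C4 was 0.20 Å too long. The second contact of the same structure is found with C2-C7 at 2.68 Å. The forecast of 2.48 Å for C2-C7 was 0.20 Å too short. At the far end of the path both contacts have become ordinary single bonds, with C9-C4 at 1.54 Å at the product end of the path and C2-C7 at 1.54 Å.

How the motion across the saddle point is shared between the two contacts can be read from the imaginary mode: of the stretching of the two forming bonds in the imaginary mode, C9-C4 makes up 89%.

The next question is how much bonding these distances carry. Throughout, by bond order is meant the Wiberg bond order in the IAO basis, by charge the IAO charge, at B3LYP-D3(BJ)/def2-SVP. By this count C9-C4 has made 50% of its change in bond order at the transition state, whereas C2-C7 has made 17% of its change in bond order. The calculation also assigns a synchronicity of 0.51 at the transition state. Over both contacts, on average the two forming bonds stand at 34% of their change in bond order at the transition state. As to the place of the saddle point on the path, the blind forecast that the transition state would be central does not hold: the saddle point is early.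

The height of the saddle point remains. For what comes next, energies are given in free energy (low modes after Grimme, 1 atm) at ωB97M-V/def2-TZVP//B3LYP-D3(BJ)/def2-SVP in the gas phase, unless something else is named, and a barrier is counted from the separated molecules. A decomposition of the electronic barrier is available at the level of the geometry: the 17.9 kcal/mol of electronic energy to distort partner A, the 10.7 kcal/mol of electronic energy to distort partner B and the electronic interaction energy of -22.1 kcal/mol between them add up to the barrier of 6.5 kcal/mol in electronic energy above the separated molecules at B3LYP-D3(BJ)/def2-SVP in the gas phase. With the free-energy corrections included, the same level of the geometry yields a barrier in free energy (low modes after Grimme, 1 atm) above the separated molecules at B3LYP-D3(BJ)/def2-SVP in the gas phase that comes to 22.9 kcal/mol. Single points with another functional on the same structures lead to a barrier in free energy (low modes after Grimme, 1 atm) above the separated molecules at M06-2X/6-311+G(d,p)//B3LYP-D3(BJ)/def2-SVP in the gas phase that comes to 27.5 kcal/mol. The product side is reached with a reaction energy in free energy (low modes after Grimme, 1 atm) between the separate, relaxed molecules of the two sides at ωB97M-V/def2-TZVP//B3LYP-D3(BJ)/def2-SVP in the gas phase that comes to -31.5 kcal/mol. The reference treatment of the text arrives at a barrier in free energy (low modes after Grimme, 1 atm) above the separated molecules at ωB97M-V/def2-TZVP//B3LYP-D3(BJ)/def2-SVP in the gas phase that comes to 30.7 kcal/mol. Set beside this value, the blind forecast of 27.5 kcal/mol for the barrier in free energy (low modes after Grimme, 1 atm) above the separated molecules at ωB97M-V/def2-TZVP//B3LYP-D3(BJ)/def2-SVP in the gas phase was 3.2 kcal/mol too low.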